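The bonds come first, and the step marks them: `[Pd:2](<-[C:5]1N(CCN1c1c(cc(cc1C)C)C)c1c(C)cc(C)cc1C)([C@H:4]([CH2:3]c1c(C(c2sccc2)=O)cc2c(c1Cl)oc(c2)C(O)=O)C(OC)=O)[Br:6]>>[PdH:2]<-1([Br:6])(<-[CH:4](C(OC)=O)=[CH:3]1c1c(cc2c(oc(c2)C(=O)O)c1Cl)C(c1sccc1)=O)<-[C:5]1N(CCN1c1c(cc(C)cc1C)C)c1c(cc(cc1C)C)C` In the drawing Pd2-H3 forms while C3-H3 breaks; C3 joins Pd2 as part of the bound alkene. In kind, the step is a beta-hydride elimination at palladium. The metal side of the drawing comes next. In the starting complex Pd2 carries a dimesityl imidazolidinylidene carbene and bromide. OrbMol v2 (a neural network potential) provided the structures and energies. The remaining ligand is a chain of two carbons, held through C4. H3 sits on C3, one bond away from C4. C4 carries a methyl ester, and C3 carries a benzofuran unit. The benzene ring of that unit holds a chlorine on one side of the attachment point and a thienyl ketone on the other, and the furan ring carries a carboxylic acid. The marked changes stay among Pd2, C3, C4 and H3, and the ester and the aryl groups ride along.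

Three questions stay open on the page. Does the hydrogen already lean on the metal before the step begins? It is not drawn, but at the start H3 and C3 are already held by Pd2, an agostic contact. Where do the ligands stand around the palladium? At the start C4 stands across Pd2 from C5, at the end the former H3 from Br6, and no rearranged form was examined. Which way round does the alkene come out? The bound alkene ends with its two groups on opposite sides of the double bond.

Now for the shape at the three points. How far has the hydrogen travelled by the saddle? In the reactant form C3-H3 is 1.22 Å, at the transition state 1.67 Å. Pd2-H3 is 1.54 Å at the saddle and 1.54 Å in the product form. The two carbons of the chain tell how the alkene takes shape on the metal. Pd2-C3 runs from 2.26 Å in the reactant form to 2.19 Å at the transition state. Pd2-C4 moves from 2.06 Å in the reactant form to 2.15 Å in the transition state and to 2.24 Å in the product form. C4-C3 runs from 1.48 Å in the reactant form to 1.41 Å at the saddle point and to 1.37 Å in the product form. The ligands that stay on the metal take part as well. At the saddle point Pd2-Br6 reads 2.49 Å; it is 2.44 Å in the reactant form and 2.53 Å in the product form. Pd2-C5 reads 2.01 Å at the transition state, against 2.05 Å in the reactant form and 1.98 Å in the product form. At the transition state the angle C5-Pd2-H3 is 82°, in the product form 77°.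

The energies remain. OrbMol v2 aims to copy ωB97M-V/def2-TZVPD; a small network trained at that level on like steps corrected the electronic energies. The electronic energies contain no zero-point energy, while a hydrogen moves in this step. Gas-phase electronic energy is meant, measured from the starting minimum. The forward path takes a climb of 2.7 kcal/mol to the saddle point. One starting conformer lies behind the barrier. End minus start comes to 0.1 kcal/mol, and the two count as level. One barrier of the step, forward or back, is near the error of the method. Just this one step of the cycle was computed.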